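`O=[C:3]=[CH:6]Cl.ClC=[C:7]=[O:5]`

Two bonds have to be made, C6-C7 and C3-O5. Two others stay in place but change in the drawing: C6-C3 drops to a single bond, and C7-O5 drops to a single bond. No bond breaks outright and no atom leaves, so everything in the two starting molecules ends up in the one product. The whole change reads `O=[C:3]=[CH:6]Cl.ClC=[C:7]=[O:5]>>O=[C:3]1[C@@H:6](Cl)/[C:7](=C/Cl)[O:5]1`.

The two starting molecules are the same compound, chloroketene, `O=C=CCl`, but their labels pick out different atoms. In one, `O=[C:3]=[CH:6]Cl`, the labelled atoms are the central ketene carbon C3 and the end carbon C6. C6 carries a chlorine and a hydrogen. The oxygen on C3 has no label, and it starts and ends as a double-bonded oxygen. In the other, `ClC=[C:7]=[O:5]`, the labelled atoms are the central carbon C7 and its oxygen O5. The end carbon of this molecule, with its own chlorine and hydrogen, has no label and takes no part in the new bonds. One molecule thus reacts across its carbon-carbon double bond, the other across its carbon-oxygen double bond.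

The product is `O=[C:3]1[C@@H:6](Cl)/[C:7](=C/Cl)[O:5]1`. It has a four-membered ring of three carbons and one oxygen. Going round that ring, the atoms are C3, C6, C7 and O5. C3 keeps its unlabelled oxygen as a carbonyl group, and O5 is the ring oxygen, which makes the ring a cyclic ester. C6 holds on to the chlorine and hydrogen it came with, and it is a stereocentre. C7 carries the unlabelled end carbon by a double bond outside the ring, and that carbon keeps its chlorine and hydrogen. One chlorine thus ends up on a ring carbon, the other on the outer carbon of that double bond.

This reaction's class has a card, which rests on 47 reactions of our own computing; each is, as drawn, a [2+2] cycloaddition of two ketenes to a 4-alkylidene beta-lactone (the diketene type), and has a path that joins its two ends; all of them pair two ketenes with at most one group each, and have a halogen as their varied group. The level is ωB97M-V/def2-TZVP//B3LYP-D3(BJ)/def2-SVP in the gas phase, the energies are electronic, and a barrier counts from the separated molecules. The card's barriers have a median of 13.7 kcal/mol; eight of ten lie between 9.3 kcal/mol and 18.6 kcal/mol. With each member left out in turn, the median of the others misses its barrier by 2.9 kcal/mol on the mean and comes within two kcal/mol for 40% of them. Made without this reaction, the estimate is 13.8 kcal/mol. Calculated, the barrier is 13.2 kcal/mol. That lies inside the span of the card's middle eight tenths. The estimate missed by 0.6 kcal/mol, too high; that is smaller than the card's mean error of 2.9 kcal/mol. At the saddle point, C6-C7 measures 1.64 Å to 1.92 Å in eight of ten of the card's reactions, 1.78 Å by the card's estimate and 1.79 Å in the calculation; C3-O5 measures 2.35 Å to 2.60 Å in eight of ten of the card's reactions, 2.44 Å by the card's estimate and 2.60 Å in the calculation. Judged by how far the bond changes have come, the transition state is early.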